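Student: When someone quotes "the barrier" of a ring closure, what exactly is that number?

Tutor: Let us start with the molecule and come to the number once we need it. Here is the step as drawn: `C/[CH:5]=[CH:6]/[CH+][C:2](C(F)(F)F)=[CH2:1]>>C[C@H:5]1[CH2:1][C+:2](C(F)(F)F)C=[CH:6]1`. Walk along the open chain on the left. C1 is a methylene end, double-bonded to C2. C2 carries the trifluoromethyl group and is joined to a carbon with one hydrogen and the formal positive charge. On the other side of that carbon stands C6, double-bonded to C5, and C5 carries a methyl group. The two ends of the chain are therefore C1, with two hydrogens, and C5, with its methyl group. As drawn, from left to right, this step is a 4 pi electrocyclic ring closure of a pentadienyl cation.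

On the right, C1-C5 forms. C1-C2 drops to a single bond, C6-C5 drops to a single bond, and the bond between C6 and the carbon that bore the formal positive charge rises to a double bond. The product as drawn is a five-membered ring, with the formal positive charge on the ring carbon that bears the trifluoromethyl group.

Three questions are now open. How high is the climb from the open chain to the saddle point? What happens to that height when the structures stay fixed and the energy is worked out in another way? Where does the ring end up against the chain?

A barrier is a difference between two energies, so each quoted value needs its terms spelled out. For this step, barriers are counted from the reactant at its lowest located minimum; unless something else is named they are given in electronic energy, in the gas phase, at ωB97M-V/def2-TZVP//B3LYP-D3(BJ)/def2-SVP. On that footing, the closure has a 14.1 kcal/mol barrier in electronic energy above the reactant at its lowest located minimum at ωB97M-V/def2-TZVP//B3LYP-D3(BJ)/def2-SVP in the gas phase.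

Now hold the structures still and vary the way the energy is obtained. Keeping the structures of the saddle point and of the minima on both sides as B3LYP-D3(BJ)/def2-SVP gave them, the barrier in electronic energy above the reactant at its lowest located minimum in the gas phase is 16.5 kcal/mol at B3LYP-D3(BJ)/def2-SVP, 16.4 kcal/mol at B3LYP-D3(BJ)/6-31G(d), 15.3 kcal/mol at M06-2X/6-31G(d), 15.7 kcal/mol at M06-2X/def2-TZVP and 14.1 kcal/mol at ωB97M-V/def2-TZVP. Each of these values can also be set against the one from the level that produced the geometries. Taking them one at a time, in electronic energy in the gas phase, the change from B3LYP-D3(BJ)/def2-SVP to B3LYP-D3(BJ)/6-31G(d)//B3LYP-D3(BJ)/def2-SVP moves the barrier, counted from the reactant at its lowest located minimum, by 0.1 kcal/mol, which counts as about the same. Next, in electronic energy in the gas phase, the change from B3LYP-D3(BJ)/def2-SVP to M06-2X/6-31G(d)//B3LYP-D3(BJ)/def2-SVP lowers the barrier, counted from the reactant at its lowest located minimum, by 1.2 kcal/mol. And in electronic energy in the gas phase, the change from B3LYP-D3(BJ)/def2-SVP to M06-2X/def2-TZVP//B3LYP-D3(BJ)/def2-SVP moves the barrier, counted from the reactant at its lowest located minimum, by 0.8 kcal/mol, which counts as about the same.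

That leaves the far end of the path, the ring itself. The step has a reaction energy of -12.8 kcal/mol in electronic energy between the minima at the two ends of the path at B3LYP-D3(BJ)/def2-SVP in the gas phase. The closure has a reaction energy of -16.7 kcal/mol in electronic energy between the minima at the two ends of the path at ωB97M-V/def2-TZVP//B3LYP-D3(BJ)/def2-SVP in the gas phase.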